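Question: when the azine adds the alkene that carries an ester group, which bonds change, and how does the step run in energy and in bond length from the reactant end to the product end?

The structures, with labels on the reacting atoms, are `[cH:9]1[cH:8][n:1][n:3][cH:6][n:4]1.COC(=O)[CH:7]=[CH2:2]>>COC(=O)[C@@H:7]1[C@H:6]2[N:3]=[N:1][C@H:8]([CH:9]=[N:4]2)[CH2:2]1`. The azine is a ring of six atoms, three carbons and three nitrogens. Going round the ring, the labels run C9, C8, N1, N3, C6, N4 and back to C9. C6 stands between the two nitrogens N3 and N4 and bears one hydrogen. C8 has N1 on one side and C9 on the other, and it also bears one hydrogen. N1 and N3 are neighbours, and N4 stands apart from them, between C6 and C9. In the alkene, C7 carries the ester group and C2 is the methylene end.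

As drawn, from left to right, this step is a Diels-Alder reaction of an azine with an alkene.

Two bonds form. C8-C2 joins the methylene end to the ring carbon next to N1, and C6-C7 joins the carbon with the ester group to the ring carbon between N3 and N4. Comparing the two sides as drawn, C2-C7 drops to a single bond. C8-N1, N3-C6, C9-C8 and C6-N4 each drop to a single bond, while N1-N3 and C9-N4 each rise to a double bond. The drawn product has C6 and C8 as bridgeheads, linked by three bridges of two atoms each: N3 and N1, C7 and C2, N4 and C9.

Two conventions apply to the numbers. Unless something else is named, an energy here is an electronic energy at B3LYP-D3(BJ)/def2-SVP in the gas phase, and a barrier is counted from the complex of the two partners. The bond orders are of Wiberg's kind, in the IAO basis.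

Four things are open. Does the path run in a single stretch, or does it pass through an intermediate? Where does the transition state lie? How high is the barrier? And where does each new bond reach the middle of its own change?

The place to look is at the two pairs of atoms that carry the new bonds, C8 with C2 and C6 with C7. 3% into the stretch of the path in which the bonds change, the electronic energy at B3LYP-D3(BJ)/def2-SVP in the gas phase stands at 8.2 kcal/mol above the complex of the two partners; C8-C2 is 2.60 Å long (bond order 0.06), C6-C7 is 2.66 Å long (0.05).

As for the course of the path, the path runs in one stage. The next thing to locate is its top. The transition state lies at 54% of the stretch of the path in which the bonds change. Judged by how far the bond changes have come, the transition state is central. The climb to this saddle point comes out as a barrier in electronic energy above the complex of the two partners at B3LYP-D3(BJ)/def2-SVP in the gas phase that comes to 21.3 kcal/mol. Right beside it stands a barrier in electronic energy above the complex of the two partners at ωB97M-V/def2-TZVP//B3LYP-D3(BJ)/def2-SVP in the gas phase that comes to 22.8 kcal/mol.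

Now the two new bonds, each at the middle of its own change. C8-C2 is half changed at 55% of the stretch of the path in which the bonds change, and C6-C7 is half changed at 62% of that stretch.

Past the top, the same two pairs of atoms are the ones to look at again, on the product side of the saddle point. 75% into the stretch of the path in which the bonds change, the electronic energy at B3LYP-D3(BJ)/def2-SVP in the gas phase stands at 14.1 kcal/mol above the complex of the two partners; C8-C2 is 1.82 Å long (bond order 0.74), C6-C7 is 1.99 Å long (0.62). At 75% of that stretch the path is not yet at its end: the energy there lies 21.8 kcal/mol above the minimum at the product end of the path. The calculation finds a -7.7 kcal/mol reaction energy in electronic energy between the minima at the two ends of the path at B3LYP-D3(BJ)/def2-SVP in the gas phase. For steps of this kind the more reliable ωB97M-V/def2-TZVP puts the reaction energy about 6 kcal/mol lower than B3LYP-D3(BJ)/def2-SVP does, which would make it about -14 kcal/mol for this step.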